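`CS[C:3](=[S:6])[O:1][C@H:8](C)[CH2:4]CC=O`

I read this one as I read any substrate, group by group. Carbon C3 carries a methylthio group, a double bond to sulfur S6 and a single bond to oxygen O1. O1 is joined to C8, a stereocentre with a methyl group and one hydrogen. Next door, C4 holds the hydrogen H4 and a two-carbon chain ending in an aldehyde. The reaction as drawn is `CS[C:3](=[S:6])[O:1][C@H:8](C)[CH2:4]CC=O>>CS[C:3]([SH:6])=[O:1].C/[CH:8]=[CH:4]/CC=O`.

The step drawn here, read from left to right, is a Chugaev elimination.

Reading across the arrow, H4-S6 forms, while H4-C4 and C8-O1 break. C4-C8 rises to a double bond, O1-C3 rises to a double bond, and C3-S6 drops to a single bond. What comes away is an alkene that keeps its aldehyde, along with a small sulfur compound. At the saddle point the reacting atoms form a ring of six atoms: S6, C3, O1, C8, C4 and H4.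

That saddle point and the minima on both sides were optimised at B3LYP-D3(BJ)/def2-SVP, and every other level here is a single point on those geometries. For someone planning around this step, three things are open. How high is the barrier? How far does that number differ from level to level on the same structures? And what does the energy between the two sides of the arrow come to at each level?

Unless something else is named, barriers are counted from the reactant at its lowest located minimum and given in electronic energy, in the gas phase, at B3LYP-D3(BJ)/def2-SVP.

I take the levels by name, beginning with the two whose names start like that of the geometry's own level. Going from B3LYP-D3(BJ)/def2-SVP to B3LYP/6-31G(d)//B3LYP-D3(BJ)/def2-SVP, in electronic energy in the gas phase, moves the barrier, counted from the reactant at its lowest located minimum, by 0.1 kcal/mol: the two values count as about the same. The next name differs from the geometry's own level in the basis set alone. Going from B3LYP-D3(BJ)/def2-SVP to B3LYP-D3(BJ)/6-31G(d)//B3LYP-D3(BJ)/def2-SVP, in electronic energy in the gas phase, moves the barrier, counted from the reactant at its lowest located minimum, by 0.1 kcal/mol: the two values count as about the same. Now comes a different family of names, in two basis sets. Going from B3LYP-D3(BJ)/def2-SVP to M06-2X/6-311+G(d,p)//B3LYP-D3(BJ)/def2-SVP, in electronic energy in the gas phase, raises the barrier, counted from the reactant at its lowest located minimum, by 5.6 kcal/mol. The same family with the other basis set is the last of the shifts. Going from B3LYP-D3(BJ)/def2-SVP to M06-2X/6-31G(d)//B3LYP-D3(BJ)/def2-SVP, in electronic energy in the gas phase, raises the barrier, counted from the reactant at its lowest located minimum, by 9.1 kcal/mol.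

With the shifts told, here are the barriers themselves, in the same order of names. The barrier in electronic energy above the reactant at its lowest located minimum in the gas phase, always with the saddle point and the minima on both sides as optimised at B3LYP-D3(BJ)/def2-SVP, comes to 38.8 kcal/mol at B3LYP-D3(BJ)/def2-SVP, 38.7 kcal/mol at B3LYP/6-31G(d), 38.9 kcal/mol at B3LYP-D3(BJ)/6-31G(d), 44.4 kcal/mol at M06-2X/6-311+G(d,p) and 47.9 kcal/mol at M06-2X/6-31G(d).

What remains is the balance between the starting material and the two products. The geometry's own level comes first, with an 18.7 kcal/mol reaction energy between the separate, relaxed molecules of the two sides, in electronic energy at B3LYP-D3(BJ)/def2-SVP in the gas phase. Beside it stands a 12.6 kcal/mol reaction energy between the separate, relaxed molecules of the two sides, in electronic energy at B3LYP/6-31G(d)//B3LYP-D3(BJ)/def2-SVP in the gas phase. The next name carries a 21.4 kcal/mol reaction energy between the separate, relaxed molecules of the two sides, in electronic energy at B3LYP-D3(BJ)/6-31G(d)//B3LYP-D3(BJ)/def2-SVP in the gas phase. The other family of names opens with a 17.9 kcal/mol reaction energy between the separate, relaxed molecules of the two sides, in electronic energy at M06-2X/6-311+G(d,p)//B3LYP-D3(BJ)/def2-SVP in the gas phase. Its second basis set gives a 24.3 kcal/mol reaction energy between the separate, relaxed molecules of the two sides, in electronic energy at M06-2X/6-31G(d)//B3LYP-D3(BJ)/def2-SVP in the gas phase.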